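Here is the step as drawn: `O=[N+]([O-])[C:8](/[CH:2]=[CH:1]/COC[CH:6]=[CH2:7])=[CH2:3]>>O=[N+]([O-])[C:8]1=[CH:2][C@@H:1]2COC[C@@H:6]2[CH2:7][CH2:3]1`. I read the groups off the drawing. A nitro group sits on C8. C8 carries a double bond to C3, a methylene end, and a single bond to C2. C2 is double-bonded to C1. C1 carries a methylene group, then comes an oxygen atom, then a second methylene group, and that chain ends on C6. C6 is double-bonded to C7, the second methylene end.

Now the changes. Two bonds form: C1-C6 and C3-C7. C2-C8 rises to a double bond. C1-C2 drops to a single bond, and so do C8-C3 and C6-C7. The product holds a six-membered ring of carbon atoms fused to a five-membered ring that contains the oxygen. In the calculation the transition state is cis.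

The step drawn here, read from left to right, is an intramolecular Diels-Alder reaction.

How high is the barrier? Which kind of energy do I quote, and from which zero? One saddle point carries several numbers, all correct. I fix the terms. Here the level is ωB97M-V/def2-TZVP//B3LYP-D3(BJ)/def2-SVP in the gas phase, energies are told in electronic energy and a barrier is measured from the reactant at its lowest located minimum, save where something else is named.

I start with the plain climb. The saddle point stands at a barrier that comes to 19.8 kcal/mol in electronic energy above the reactant at its lowest located minimum at ωB97M-V/def2-TZVP//B3LYP-D3(BJ)/def2-SVP in the gas phase.

Now I go from one kind of energy to the next. Zero-point energy is the vibrational energy that a molecule keeps even in its lowest state. With that term in place I have a barrier that comes to 20.6 kcal/mol in electronic energy with zero-point energy above the reactant at its lowest located minimum at ωB97M-V/def2-TZVP//B3LYP-D3(BJ)/def2-SVP in the gas phase. The shift alone is worth a look. The barrier, counted from the reactant at its lowest located minimum, moves by 0.8 kcal/mol when electronic energy with zero-point energy takes the place of electronic energy at B3LYP-D3(BJ)/def2-SVP in the gas phase: the two values count as about the same.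

I move one term further. The step has a barrier that comes to 19.3 kcal/mol in enthalpy above the reactant at its lowest located minimum at ωB97M-V/def2-TZVP//B3LYP-D3(BJ)/def2-SVP in the gas phase. I check the shift again. The barrier, counted from the reactant at its lowest located minimum, moves by 0.5 kcal/mol when enthalpy takes the place of electronic energy at B3LYP-D3(BJ)/def2-SVP in the gas phase: the two values count as about the same.

I add the next terms one at a time. The harmonic treatment gives a barrier that comes to 23.6 kcal/mol in free energy (harmonic, 1 atm) above the reactant at its lowest located minimum at ωB97M-V/def2-TZVP//B3LYP-D3(BJ)/def2-SVP in the gas phase. I switch the standard state and write down a barrier that comes to 23.6 kcal/mol in free energy (harmonic, 1 M) above the reactant at its lowest located minimum at ωB97M-V/def2-TZVP//B3LYP-D3(BJ)/def2-SVP in the gas phase. What about the low modes? The treatment after Grimme gives a barrier that comes to 22.5 kcal/mol in free energy (low modes after Grimme, 1 atm) above the reactant at its lowest located minimum at ωB97M-V/def2-TZVP//B3LYP-D3(BJ)/def2-SVP in the gas phase. With the standard state switched as well, I arrive at a barrier that comes to 22.5 kcal/mol in free energy (low modes after Grimme, 1 M) above the reactant at its lowest located minimum at ωB97M-V/def2-TZVP//B3LYP-D3(BJ)/def2-SVP in the gas phase.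

From where do I count? So far every number starts at the reactant at its lowest located minimum. The path has a minimum of its own at its reactant end. Counted from there, the step has a barrier that comes to 19.4 kcal/mol in electronic energy above the minimum at the reactant end of the path at ωB97M-V/def2-TZVP//B3LYP-D3(BJ)/def2-SVP in the gas phase.

Where does the step lead? The step shows a -45.8 kcal/mol reaction energy in electronic energy between the minima at the two ends of the path at ωB97M-V/def2-TZVP//B3LYP-D3(BJ)/def2-SVP in the gas phase. The path carries a -43.2 kcal/mol reaction energy in electronic energy between the minima at the two ends of the path at B3LYP-D3(BJ)/def2-SVP in the gas phase.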